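`COC(=O)C[C:2](=[CH2:8])[CH2:6][S@@:5](C)=[O:4]>>COC(=O)C[C:2]([CH2:8][O:4][S:5]C)=[CH2:6]`

`CC(C)O[C:2](=[CH2:8])[CH2:6][S@@:5](C)=[O:4]>>CC(C)O[C:2]([CH2:8][O:4][S:5]C)=[CH2:6]`

The two reactions drawn here belong to one class: read from left to right, each is a [2,3]-sigmatropic rearrangement of an allylic sulfoxide or selenoxide (the Mislow-Evans type).

Same skeleton in both reactions: S5 carries O4, a methyl group and the methylene C6; C6 is bonded to C2; and C2 is double-bonded to the terminal methylene C8. Both start as allylic methyl sulfoxides, with C8, C2, C6, S5 and O4 as the reacting atoms, and at the transition state those atoms form a ring of five atoms. In the same step, C8-O4 forms and C6-S5 breaks; C2-C6 rises to a double bond, C8-C2 drops to a single bond, and S5-O4 drops to a single bond. The one thing that changes from one reaction to the other is the group on C2. The (methoxycarbonyl)methyl member has a methylene there, leading on to a methyl ester. The isopropoxy member has an ether oxygen there, bonded to an isopropyl carbon. Either way the group stands directly on C2, next to C8, where a bond forms, and next to C6, where a bond breaks. Products: each is a sulfenate ester, with O4 now linking C8 to S5, the methyl group still on S5, and C6 as the new terminal methylene on C2, which still carries its group.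

Both members' barriers are counted from the reactant at its lowest located minimum; every barrier below is an electronic energy at B3LYP-D3(BJ)/def2-SVP; at 1.0 kcal/mol or less a gap counts as too close to call; the geometries come from the gas phase for both media.

In the gas phase, the (methoxycarbonyl)methyl member has a barrier of 15.8 kcal/mol and the isopropoxy member one of 17.4 kcal/mol; the gap is 1.6 kcal/mol, and the lower barrier is the (methoxycarbonyl)methyl member's.

The barriers in a conductor-like polarizable continuum model of toluene are 17.4 kcal/mol for the (methoxycarbonyl)methyl member and 19.0 kcal/mol for the isopropoxy member; between the two lies a gap of 1.6 kcal/mol, the (methoxycarbonyl)methyl member being the lower.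

Between the gas phase and the conductor-like model of toluene the two barriers move by +1.6 kcal/mol (the (methoxycarbonyl)methyl member) and +1.6 kcal/mol (the isopropoxy member): taken as the isopropoxy member's barrier less the (methoxycarbonyl)methyl member's, the gap is +1.6 kcal/mol before the change and after, the same to the tenth.

Taking the counted pairs of the class together, 156 pairs of 125 reactions, a barrier's move has a median size of 1.5 kcal/mol, a gap's move one of 0.2 kcal/mol, and eight of ten gaps move by no more than 0.6 kcal/mol; 86 of the pairs have a gap that is called in the gas phase: in the conductor-like model of toluene the order is kept in 77 of these, turned round in none and too close to call in 9; this pair is among those counted.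

Where a further pair of the class comes in, take the gap in the gas phase as the estimate of the gap in the conductor-like model of toluene, usually to within 0.6 kcal/mol; the barriers themselves move at least twice as far: 1.5 kcal/mol in the median against 0.2 kcal/mol; these numbers are on the change of medium alone, not on how true the continuum model is.

Here the gap moves by 0.0 kcal/mol, which is within the allowance of 0.6 kcal/mol; the pair's order holds: the (methoxycarbonyl)methyl member has the lower barrier in the gas phase and in the conductor-like model of toluene.

How often such an estimate holds was counted on some computed cases of the class; for further cases it may hold less often.

Outside that comparison, on the same geometries, the more reliable ωB97M-V/def2-TZVP gives gas-phase barriers of 29.9 kcal/mol for the (methoxycarbonyl)methyl member and 33.0 kcal/mol for the isopropoxy member.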